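The problem as set: for the fragmentation `[H]/[N:2]=[C:9](/C=C)[C:6](=C)[CH2:3][NH2:1]>>[NH:1]=[CH2:3].C=C[C:9]([NH2:2])=[C:6]=C`, how high is the barrier above the reactant, and what are the lengths of N2-H1, N1-H1 and C3-C6 at the transition state? The answer is wanted in the following convention. The RGD1 data set reports no path followed from this saddle point at a DFT level; it assigned the saddle point to this reaction with a trained classifier. The saddle point and the energies are the set's: electronic energies at B3LYP-D3/TZVP in the gas phase, each side as the set optimised it, each molecule on its own. Ours, at B3LYP-D3(BJ)/def2-SVP on the set's geometries, are the bond orders (Wiberg, IAO basis) and the IAO charges.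

The solution begins with the drawn structures. In the reactant `[H]/[N:2]=[C:9](/C=C)[C:6](=C)[CH2:3][NH2:1]` the amine nitrogen N1 carries H1 and is bonded to the methylene carbon C3, which is bonded to C6; C6 is bonded to the imine carbon C9, and C9 is doubly bonded to N2. In the products the former H1 sits on N2, and C3 and C6 belong to different molecules, `[CH2:3]=[NH:1]` and `C=[C:6]=[C:9]([NH2:2])C=C`. N2-H1 forms, while N1-H1 breaks and C3-C6 breaks. The reacting atoms form a ring of six atoms at the transition state.

How high should such a saddle point lie? The forecaster reasoned that both products are costly and that the transition state would therefore stand above them and be late. It reasoned that C6 must turn towards a linear centre inside the ring, which should add to the cost. The forecaster thought that the lone pairs on N2 and N1 would give some of this back. A late geometry should mean a strongly stretched C3-C6, and the forecaster expected H1 to lie closer to N2 than to N1.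

For this case the calculation gives a 54.2 kcal/mol barrier above the reactant. On the height of the saddle point, the blind forecast of 50.0 kcal/mol for the barrier was 4.2 kcal/mol too low. The two sides are separated by a reaction energy of 33.2 kcal/mol. The back reaction has a 21.0 kcal/mol reverse barrier above the separate products.

Next comes the geometry, where the optimised structure has N2-H1 at 1.25 Å and N1-H1 at 1.35 Å and C3-C6 at 2.18 Å at the transition state. For the new bond to hydrogen: the forecast of 1.20 Å for N2-H1 was 0.05 Å too short, which counts as a hit. The forecast of 2.20 Å for C3-C6 was 0.02 Å too long, which counts as a hit. In bond orders, on average the three forming and breaking bonds stand at 57% of their change in bond order.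

Answer: a barrier of 54.2 kcal/mol above the reactant at B3LYP-D3/TZVP; N2-H1 at 1.25 Å and N1-H1 at 1.35 Å and C3-C6 at 2.18 Å at the transition state.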